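Before any calculation, the forecaster could see the structures, the bonds that change, the level, the medium and what was asked. It could see no number from the calculation. The reactant, `[C-:6]#[N+:4][c:5]1ccc(-c2ccc(Br)cc2)cc1`, consists of two benzene rings joined by a single bond. One ring carries a bromine atom para to that link. The other ring carries N4 at C5, also para to the link, and N4 is triply bonded to the terminal atom C6. As drawn, N4 bears a formal positive charge and C6 a formal negative charge. The product, `[N:4]#[C:6][c:5]1ccc(-c2ccc(Br)cc2)cc1`, keeps the same skeleton with the two-atom unit turned round: C6 is now the atom on the ring, and N4 is the terminal atom. One bond must therefore form, C5-C6, and one must break, C5-N4.

As drawn, from left to right, this step is a rearrangement of an isocyanide to a nitrile.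

The forecaster pictured C5 bridged between N4 and C6 at the transition state, with the triple bond largely intact. The forecaster reasoned that the carbon-nitrogen bond would have to be largely broken while the new carbon-carbon bond was only partly made. It reasoned that an aryl group should move across more readily than a simple alkyl group, and that the pi system of the ring should interact with the bridging fragment. The forecaster judged that the bromine at the far end of the biphenyl system would perturb the barrier only slightly. The forecaster concluded with one figure for the free-energy barrier from these considerations. For the geometry, the forecaster reasoned that the breaking C5-N4 bond would be stretched considerably beyond a single bond, and that the forming C5-C6 bond would still be long. Both contacts were expected to be partial bonds of similar order. The forecaster judged that the bridged arrangement would be nearly symmetric, and that the transition state would be central.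

The discussion now moves to the calculated path, beginning with the bond lengths and leaving the energies for the end. In the calculation, the path runs in one stage. The first distance concerns the bond that breaks. The path opens with a C5-N4 distance of 1.38 Å at the reactant end of the path. At the saddle point the optimised structure has a C5-N4 distance of 1.79 Å at the transition state; the forecast of 1.88 Å for C5-N4 was 0.09 Å too long, which counts as a hit. The second distance concerns the bond that forms. The path ends with a C5-C6 distance of 1.43 Å at the product end of the path. The saddle point itself has a C5-C6 distance of 1.63 Å at the transition state; the forecast of 1.86 Å for C5-C6 was 0.23 Å too long.

Bond orders give a second measure of the same structure. Here charges are IAO charges and bond orders are Wiberg bond orders in the IAO basis, at B3LYP-D3(BJ)/def2-SVP. The saddle point shows a C5-C6 bond order of 0.70 at the transition state and a C5-N4 bond order of 0.44. These two bond orders lie further apart than the forecaster expected. C5-C6 has covered 63% of the way to its product bond order, and C5-N4 has covered 60% of the way to its product bond order. On average the two forming and breaking bonds stand at 61% of their change in bond order, with a synchronicity of 0.97 at the transition state. The blind forecast that the transition state would be central does not hold: this is a late transition state.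

Charges can be compared at the two points of the path. For the nitrogen of the unit, the calculation places -0.10 e on N4 at the reactant end of the path and -0.17 e on N4 at the transition state. For the ring atom, the same two points carry 0.09 e on C5 at the reactant end of the path and 0.09 e on C5 at the transition state.

The remaining question is how high the saddle point stands. For the energies, barriers are counted from the minimum at the reactant end of the path; unless something else is named they are given in free energy (harmonic, 1 M), in the gas phase, at ωB97M-V/def2-TZVP//B3LYP-D3(BJ)/def2-SVP. Across the whole step the calculation gives a -19.4 kcal/mol reaction energy in free energy (harmonic, 1 M) between the minima at the two ends of the path at ωB97M-V/def2-TZVP//B3LYP-D3(BJ)/def2-SVP in the gas phase. A continuum treatment of the medium offers one comparison. Going from the gas phase to the SMD (solvation model based on density) continuum model of acetonitrile at B3LYP-D3(BJ)/def2-SVP, in electronic energy, moves the barrier, counted from the reactant at its lowest located minimum, by 0.5 kcal/mol, which counts as about the same. Going from the gas phase to the SMD (solvation model based on density) continuum model of toluene at B3LYP-D3(BJ)/def2-SVP, in electronic energy, moves the barrier, counted from the reactant at its lowest located minimum, by 0.3 kcal/mol, which counts as about the same. The last comparison runs across levels of theory. The barrier in free energy (harmonic, 1 M) above the minimum at the reactant end of the path in the gas phase, always with the saddle point and the minima on both sides as optimised at B3LYP-D3(BJ)/def2-SVP, comes to 40.1 kcal/mol at B3LYP-D3(BJ)/def2-SVP, 37.0 kcal/mol at B3LYP-D3(BJ)/6-31G(d), 36.6 kcal/mol at M06-2X/6-31G(d), 39.2 kcal/mol at PBE0-D3(BJ)/def2-SVP and 35.3 kcal/mol at ωB97M-V/def2-TZVP. The blind forecast of 36.0 kcal/mol for the barrier in free energy (harmonic, 1 M) above the minimum at the reactant end of the path at ωB97M-V/def2-TZVP//B3LYP-D3(BJ)/def2-SVP in the gas phase was 0.7 kcal/mol too high, which counts as a hit.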